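What happens to the atoms of the step `COc1cccc(-c2ccc[c:8]([N:5]=[N+:6]=[N-:9])[n:2]2)c1>>COc1cccc(-c2ccc[c:8]3[n:5][n:6][n:9][n:2]23)c1`, and what does the barrier of this step say for a further step of its class?

The step drawn here, read from left to right, is an azide-tetrazole ring closure.

N2-N9 has to be made, and no bond has to be broken as drawn. N2 is the ring nitrogen of the reactant, a pyridine, and N9 is the terminal nitrogen of the azide group. The azide group is a chain of three nitrogens, N5, N6 and N9, joined to the ring through N5 at C8, and C8 is bonded directly to N2. The new bond joins the end of this chain to the neighbour of its point of attachment, so a ring of five atoms closes: C8, N5, N6, N9 and N2. The product is a tetrazole fused to the six-membered ring, the two rings sharing C8 and N2. C8-N5, a single bond in the reactant, gains double-bond character in the product. N6-N9, drawn double in the azide group, becomes a bond of the new ring. In the reactant N6 carries a formal positive charge and N9 a formal negative one; the product is drawn with no formal charges. N2 bears no substituent in the reactant, and in the product it has three ring neighbours: C8, N9 and the unlabelled carbon on its other side. That carbon carries the aryl group, a phenyl ring with a methoxy group meta to the link.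

Every structure stays as optimised in the gas phase; a solvent model changes the energy alone; one level serves throughout, B3LYP-D3(BJ)/def2-SVP, and the energies are electronic; barriers are heights above the reactant at its lowest located minimum. For this step a barrier of 21.5 kcal/mol in the gas phase stands beside one of 19.9 kcal/mol in a conductor-like polarizable continuum model of acetonitrile: a change of -1.6 kcal/mol. Among the steps counted for the class, 414 in all, the shifts centre on a median of -1.2 kcal/mol, with eight of ten inside -1.8 kcal/mol to -0.5 kcal/mol; this step, itself counted, lies within that span. If a further step of this class is in question, take 1.2 kcal/mol off its barrier in the gas phase to estimate the one in the conductor-like model of acetonitrile; the margin that goes with the estimate is 0.7 kcal/mol, the span's greatest distance from the median; the margin is as wide as the shift scatters in the class and says nothing of a model's accuracy; with 0.7 kcal/mol of margin on 1.2 kcal/mol, eight cases of ten share the sign of the shift, while its size runs from -1.8 kcal/mol to -0.5 kcal/mol. Carried out on this step, the rule gives 21.5 kcal/mol less 1.2 kcal/mol, that is 20.3 kcal/mol; the barrier computed in the conductor-like model of acetonitrile is 19.9 kcal/mol, a distance of 0.4 kcal/mol, inside the margin; without the 1.2 kcal/mol of the rule the gap is 1.6 kcal/mol.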